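Draw the two partners side by side and the job is plain to see. The first, `[CH2:2]=[CH:7][CH:1]=[CH2:9]`, is butadiene: four carbons in a row with nothing attached but hydrogens. C2 and C9 are its methylene ends, and C7 and C1 are the inner pair, joined by the single bond in the middle. The two ends are alike as drawn. The second partner, `O=C/[CH:5]=[CH:4]/C(F)(F)F`, is an alkene with a group on each of its two carbons. C5 carries the formyl group and C4 carries the trifluoromethyl group, and the two groups are drawn trans across the double bond.

Put the partners together and the whole change reads `[CH2:2]=[CH:7][CH:1]=[CH2:9].O=C/[CH:5]=[CH:4]/C(F)(F)F>>O=C[C@@H:5]1[CH2:2][CH:7]=[CH:1][CH2:9][C@H:4]1C(F)(F)F`. Two new bonds form, C2-C5 and C9-C4. C5-C4 drops to a single bond. C2-C7 drops to a single bond, C1-C9 drops to a single bond, and C7-C1 rises to a double bond. The product is a six-membered carbon ring with one double bond left in it, between C7 and C1, and with the formyl group and the trifluoromethyl group on the neighbouring ring carbons C5 and C4.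

Where is the fork, then? Both paths make the same two bonds, and both pass through a transition state in which the reacting atoms form a ring of six atoms, with the carbonyl of the formyl group s-cis to the C5-C4 double bond in each case. The paths go by name: endo leads to `O=C[C@@H:5]1[CH2:2][CH:7]=[CH:1][CH2:9][C@H:4]1C(F)(F)F` and exo leads to `O=C[C@H:5]1[CH2:2][CH:7]=[CH:1][CH2:9][C@@H:4]1C(F)(F)F`. In those two drawings the stereocentres at C5 and C4 are both written the opposite way round. The two products are a mirror-image pair, but the hand drawn is arbitrary: each path gives both enantiomers.

The forecaster reasoned that the carbonyl of the formyl group could overlap with the pi system growing at C7 and C1 on the endo path. The forecaster thought that the carbonyl oxygen would add a small attraction to the diene on that path. It reasoned that the trifluoromethyl group would bring no such overlap, and that it would be pushed against the inner hydrogens of the diene on the exo path. The forecaster expected that the endo path would have the lower barrier.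

In the calculation, the level is ωB97M-V/def2-TZVP//B3LYP-D3(BJ)/def2-SVP in the gas phase and the energies are given in electronic energy, unless something else is named; a barrier is counted from the separated molecules. The blind forecast that the endo path would have the lower barrier does not hold: the barrier in electronic energy above the separated molecules at ωB97M-V/def2-TZVP//B3LYP-D3(BJ)/def2-SVP in the gas phase on the endo path, 13.4 kcal/mol, and that on the exo path, 14.1 kcal/mol, are about the same.

Set side by side in the calculation, the barrier in electronic energy above the separated molecules at ωB97M-V/def2-TZVP//B3LYP-D3(BJ)/def2-SVP in the gas phase of the exo path and that of the endo path lie 0.7 kcal/mol apart, which counts as about the same. The endo path and the exo path lie too close to name a winner.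

What do the two saddle points have to say about the bonds being made? The bond orders are of Wiberg's kind, in the IAO basis and the charges are IAO charges, at B3LYP-D3(BJ)/def2-SVP. On the position along the path, the transition state is early in both paths. Within each ring of six atoms, the two forming bonds can be compared with each other. C9-C4 is further along than C2-C5 at the endo transition state. Turning to the other path, at the exo transition state, C2-C5 is less advanced than C9-C4. Looking at the reacting carbons across both paths, the two paths are about the same in the mean share of their change in bond order that the two forming bonds have made, the charge on C2, the charge on C9, the charge on C5, the charge on C4 and the synchronicity, all at the transition state.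

Then come the products of the two paths, the mirror-image pair from the drawings: the reaction energy in electronic energy between the separate, relaxed molecules of the two sides at ωB97M-V/def2-TZVP//B3LYP-D3(BJ)/def2-SVP in the gas phase on the endo path, -49.8 kcal/mol, and that on the exo path, -49.8 kcal/mol, are about the same.

One further comparison uses the energies taken straight from the geometry optimisation: the barrier in electronic energy above the separated molecules at B3LYP-D3(BJ)/def2-SVP in the gas phase on the endo path, 6.0 kcal/mol, and that on the exo path, 6.5 kcal/mol, are about the same.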